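Take the structures as drawn, `C[SiH2:2][O:9]/[CH:1]=[CH:3]\[C:8](C)=[O:6]>>C[SiH2:2][O:6]/[C:8](C)=[CH:3]\[CH:1]=[O:9]`, and start with what sits on and next to the reacting atoms. As drawn, from left to right, this step is a 1,5-shift of a silyl group between the two oxygens of a silyl enol ether of a 1,3-dicarbonyl compound.

What is on silicon? Si2 bears a methyl group and two hydrogens, and its fourth bond runs to O9. What lies beyond O9? C1, which bears one hydrogen and is doubly bonded to C3, and C3 bears one hydrogen as well. C3 is singly bonded to C8, which carries a methyl group and the doubly bonded O6, so that end of the reactant is a ketone. You can read the reacting atoms as one chain: Si2, O9, C1, C3, C8, O6. As drawn, O9 and C8 stand on the same side of the C3-C1 double bond. Notice also that the two oxygens have different surroundings: O9 sits on a carbon bearing hydrogen, O6 on a carbon bearing a methyl group.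

Which bonds change? O6-Si2 forms and O9-Si2 breaks. Along the chain, C8-C3 rises to a double bond and C1-O9 rises to a double bond, while O6-C8 drops to a single bond and C3-C1 drops to a single bond. The methyl groups and the hydrogens stay on the atoms that carried them.

And what is new in the product, `C[SiH2:2][O:6]/[C:8](C)=[CH:3]\[CH:1]=[O:9]`? O6 now bears the silyl group, C8 and C3 share the new carbon-carbon double bond, and C1 with O9 is now an aldehyde group. As drawn, O6 and C1 stand on the same side of that double bond.

Gas phase, electronic energies, barriers from the reactant at its lowest located minimum; the geometries come from B3LYP-D3(BJ)/def2-SVP. The barrier of this step: 7.2 kcal/mol at M06-2X/def2-TZVP; 5.9 kcal/mol at ωB97M-V/def2-TZVP; the move, -1.3 kcal/mol. Eight of ten of the 96 steps of its class computed alike show a move between -1.8 kcal/mol and -0.6 kcal/mol, with a median of -1.3 kcal/mol: this step lies inside that span. The barrier at M06-2X/def2-TZVP with the class's median added came within 0.7 kcal/mol of the barrier at ωB97M-V/def2-TZVP in eight of ten or more of these steps: allow for as much on a next step of the class. For this step the sum is 5.9 kcal/mol and the barrier at ωB97M-V/def2-TZVP 5.9 kcal/mol: 0.0 kcal/mol apart, within the allowance; with nothing added the two barriers lie 1.3 kcal/mol apart; this step is one of the 96 steps counted.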